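To the forecaster, the eye-catching feature of these structures was a five-membered ring holding an ester group on a saturated carbon. The step as drawn is `CO[C:8](=O)[C@@:6]1(C)[CH:2]=[CH:4][CH:5]=[C:7]1Cl>>CO[C:8](=O)[C@@:7]1(Cl)[C:6](C)=[CH:2][CH:4]=[CH:5]1`. In the reactant, C6 is the saturated ring carbon and bears the methyl group and the ester group, whose carbonyl carbon is C8. The ring runs from C6 through C2, C4, C5 and C7 back to C6, with double bonds at C4-C2 and C7-C5, and C7 bears the chlorine. In the product, C7 is the saturated ring carbon and bears the chlorine and the ester group, while C6 keeps its methyl group and belongs to the diene. C8-C6 breaks and C8-C7 forms. C6-C2 and C5-C4 rise to double bonds, and C7-C5 and C4-C2 drop to single bonds. The step drawn here, read from left to right, is a [1,5]-sigmatropic shift of an acyl group around a cyclopentadiene ring.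

The forecaster pictured C8 bridging C6 and C7 at the transition state, with the electrons of the five ring carbons delocalized. It reasoned that the carbonyl pi system on C8 could accept electron density from the ring. The forecaster concluded that a carbonyl-type group should migrate much more readily than a simple alkyl group, and that the barrier should reflect that ease. The substituents were expected to matter only modestly. The methyl group on C6 should slightly stabilize the saturated centre of the reactant. The chlorine on C7 should leave that carbon somewhat electron-poor, and that should help C8 approach. The forecaster thought that chlorine would destabilize a saturated carbon bearing the ester, so the product should not lie far below the reactant. With reactant and product expected to be of comparable energy, the transition state should be roughly symmetric and lie about midway along the path. The forecaster assumed that both partial bonds would be clearly stretched. It reasoned that C8-C6 should be slightly shorter than C8-C7 at the transition state. The forecaster argued that C7 would be reluctant to pyramidalize under its chlorine, and that this would restrain the forming bond.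

The height of the climb needs a convention. The level is PBE0-D3(BJ)/def2-TZVP//B3LYP-D3(BJ)/def2-SVP in the gas phase, the energies are given in electronic energy and a barrier is counted from the reactant at its lowest located minimum, unless something else is named. A continuum medium is the opening test. Going from the gas phase to the SMD (solvation model based on density) continuum model of acetonitrile at B3LYP-D3(BJ)/def2-SVP, in electronic energy, moves the barrier, counted from the reactant at its lowest located minimum, by 0.0 kcal/mol: the two values count as about the same. Going from the gas phase to the SMD (solvation model based on density) continuum model of toluene at B3LYP-D3(BJ)/def2-SVP, in electronic energy, moves the barrier, counted from the reactant at its lowest located minimum, by 0.1 kcal/mol: the two values count as about the same. The choice of functional comes next. Keeping the structures of the saddle point and of the minima on both sides as B3LYP-D3(BJ)/def2-SVP gave them, the barrier in electronic energy above the reactant at its lowest located minimum in the gas phase is 32.2 kcal/mol at B3LYP-D3(BJ)/def2-SVP, 32.9 kcal/mol at B3LYP-D3(BJ)/def2-TZVP, 34.8 kcal/mol at ωB97M-V/def2-TZVP, 34.8 kcal/mol at ωB97X-D/def2-TZVP and 31.7 kcal/mol at PBE0-D3(BJ)/def2-TZVP. The blind forecast of 27.0 kcal/mol for the barrier in electronic energy above the reactant at its lowest located minimum at PBE0-D3(BJ)/def2-TZVP//B3LYP-D3(BJ)/def2-SVP in the gas phase was 4.7 kcal/mol too low. The two ends of the step are separated by a 1.7 kcal/mol reaction energy between the reactant and the product, each at its lowest located minimum, in electronic energy at PBE0-D3(BJ)/def2-TZVP//B3LYP-D3(BJ)/def2-SVP in the gas phase.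

The saddle point itself carries a single imaginary frequency of 608i cm-1, and the path runs in one stage. Its geometry starts with the bond that breaks. The reactant has C8-C6 measuring 1.54 Å at the reactant end of the path, and the saddle point has C8-C6 measuring 1.96 Å at the transition state. The forecast of 2.15 Å for C8-C6 was 0.19 Å too long. The bond that forms comes next. The product has C8-C7 measuring 1.53 Å at the product end of the path, and the saddle point has C8-C7 measuring 1.94 Å at the transition state. The forecast of 2.22 Å for C8-C7 was 0.28 Å too long. C8-C7 at the transition state, 1.94 Å, and C8-C6, 1.96 Å, are about the same.

Bond orders close the account of the structure. The charges are IAO charges and the bond orders are of Wiberg's kind, in the IAO basis, at B3LYP-D3(BJ)/def2-SVP. The saddle point has a C8-C7 bond order of 0.40 at the transition state and a C8-C6 bond order of 0.38. In the ring stand a C6-C2 bond order of 1.34 and a C5-C4 bond order of 1.44. Also in the ring stand a C7-C5 bond order of 1.33 and a C4-C2 bond order of 1.42. The motion across the barrier shares out between the two bonds to C8: C8-C7 makes up 52% of the stretching of the two forming and breaking bonds in the imaginary mode, and C8-C6 makes up 48% of the stretching of the two forming and breaking bonds in the imaginary mode. C8-C7 has made 42% of its change in bond order at the transition state, and C8-C6 has made 59% of its change in bond order. On average the two forming and breaking bonds stand at 51% of their change in bond order. The blind forecast that the transition state would be central holds: this is a central transition state.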